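Let us start with what the forecaster sees: the structures, the bonds that change, the level and the medium, and not one number from the calculation. We put the same thing on the board: `[H]/N=C\C(=N/[H])[N:4]=[O:3].[OH2:7]>>[H]/N=C\C(=N/[H])[N:4]([OH:3])[OH:7]`. Here partner A is `[H]/N=C\C([N:4]=[O:3])=N/[H]`, which bears O3 and N4, and partner B is `[OH2:7]`, which bears O7 and H7.

Reading the drawing, N4 is double-bonded to O3 and stands on a carbon that carries an imine nitrogen and a second imine group. Going across the arrow, N4-O7 forms, O3-H7 forms, O7-H7 breaks, and N4-O3 drops to a single bond. H7 moves from O7 to O3 in the same step, and the reacting atoms make a ring of four atoms at the transition state.

The forecaster reasoned that a four-center arrangement would carry an intrinsic penalty. The proton would have to travel along a strongly bent path with no second molecule of partner B to relay it. The forecaster thought the imine groups should leave N4 electrophilic and that this should lower the cost somewhat. It concluded that this help would fall short of the penalty of the geometry.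

For the lengths, the forecaster expected N4-O7 to stay short of its final single-bond length. The oxygen should have to come close enough to develop bonding before the proton could shift. O7-H7 should be moderately stretched, with the proton still nearer its origin than O3. The forecaster argued that one coordinate well along and another only partly along would make a central transition state.

Now we turn to the calculation, with one convention on the board: energies are given in electronic energy at M06-2X/def2-TZVP//B3LYP-D3(BJ)/def2-SVP in the gas phase, unless something else is named, and a barrier is counted from the complex of the two partners. Along the path the bonds change in one stage, through a saddle point with a single imaginary frequency of 1915i cm-1.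

How high is it? Taken from the separated molecules, the climb comes to a barrier of 42.0 kcal/mol in electronic energy above the separated molecules at B3LYP-D3(BJ)/def2-SVP in the gas phase. Taken from the complex, the calculation gives a barrier of 53.8 kcal/mol in electronic energy above the complex of the two partners at M06-2X/def2-TZVP//B3LYP-D3(BJ)/def2-SVP in the gas phase. The blind forecast of 37.0 kcal/mol for the barrier in electronic energy above the complex of the two partners at M06-2X/def2-TZVP//B3LYP-D3(BJ)/def2-SVP in the gas phase was 16.8 kcal/mol too low. For the step as a whole we write down a 4.1 kcal/mol reaction energy in electronic energy between the minima at the two ends of the path at M06-2X/def2-TZVP//B3LYP-D3(BJ)/def2-SVP in the gas phase.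

What do the partners pay at the saddle point? The electronic distortion energy of partner A at B3LYP-D3(BJ)/def2-SVP in the gas phase, 14.3 kcal/mol, is smaller than that of partner B, 20.1 kcal/mol. Next on the board goes an electronic interaction energy of 7.5 kcal/mol between the two distorted partners at the transition state at B3LYP-D3(BJ)/def2-SVP in the gas phase.

Before we follow the electrons, one more convention: bond orders are Wiberg bond orders in the IAO basis and charges are IAO charges, at B3LYP-D3(BJ)/def2-SVP. Which way does charge move between the partners? The gap from the HOMO of partner A to the LUMO of partner B at B3LYP-D3(BJ)/def2-SVP, 7.9 eV, is larger than the gap from the HOMO of partner B to the LUMO of partner A at B3LYP-D3(BJ)/def2-SVP, 4.2 eV. In the calculation, partner A has taken up 0.28 e of charge at the transition state, and partner B has given up 0.28 e of charge at the transition state.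

Now the geometry, bond by bond. The product end has N4-O7 at 1.38 Å at the product end of the path, and the optimised structure has N4-O7 at 1.70 Å at the transition state. The forecast of 1.80 Å for N4-O7 was 0.10 Å too long, which counts as a hit.

For the bond that breaks, we have O7-H7 at 0.97 Å at the reactant end of the path and O7-H7 at 1.19 Å at the transition state. The forecast of 1.18 Å for O7-H7 was 0.01 Å too short, which counts as a hit. On the receiving side, O3-H7 at the transition state, 1.30 Å, is longer than O7-H7, 1.19 Å.

How far has each bond come? N4-O7 stands at 67% of its change in bond order at the transition state. O3-H7 stands at 44% of its change in bond order, and O7-H7 stands at 46% of its change in bond order. Across the board, on average the three forming and breaking bonds stand at 52% of their change in bond order. The calculation also has a synchronicity of 0.86 at the transition state. On the look of the saddle point, the blind forecast that the transition state would be central holds: the transition state is central.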